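On the sulfoxide `C[S@@](=O)CCc1cccc(C#N)c1`, the sulfur carries three groups as drawn: a methyl group, an oxygen drawn with a double bond, and a two-carbon chain that ends in a benzene ring. That ring bears a cyano group meta to the chain. With its reacting atoms labelled, the reaction is `C[S@@:5](=[O:9])[CH2:4][CH2:3]c1cccc(C#N)c1>>C[S:5][OH:9].N#Cc1cccc([CH:3]=[CH2:4])c1`. The step drawn here, read from left to right, is a sulfoxide syn elimination.

Start with the atoms. S5 is the sulfoxide sulfur, drawn with a defined configuration, and O9 is its oxygen. C4 is the methylene carbon bonded directly to S5, and it bears two hydrogens. C3 is the next carbon along the chain, the one bonded to the benzene ring. It also bears two hydrogens, and H3 is the one of that pair that reacts. Tracing the connections from O9, one passes through S5, C4 and C3 to reach H3, and the oxygen and that hydrogen stand at the two ends of this short run of atoms.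

Two bonds break: H3-C3 and C4-S5. One bond forms: H3-O9. C3-C4 rises to a double bond. The cyano group, the benzene ring and the methyl group on sulfur stand outside these changes. The chain is cut at sulfur, and one molecule gives two products in the same step. In `C[S:5][OH:9]`, S5 bears the methyl group and O9, now drawn with a single bond and without a configuration at sulfur, and O9 bears the former H3. In `[CH2:4]=[CH:3]c1cccc(C#N)c1`, the new double bond joins C3, which bears the benzene ring and one hydrogen, to C4, a methylene end with two hydrogens.

Both barriers count from the reactant at its lowest located minimum, at B3LYP-D3(BJ)/def2-SVP, with geometries and harmonic frequencies of that level, as an ideal gas at 298.15 K and 1 atm; in this class one molecule passes through the saddle point. From electronic to Gibbs free energy a barrier adds three changes: zero-point energy, thermal enthalpy, and entropy times minus the temperature. The barrier goes from 23.1 kcal/mol in electronic energy to 19.0 kcal/mol in free energy: by -4.1 kcal/mol. 66 reactions of the class are counted: their median correction is -4.0 kcal/mol, and four of five run from -4.8 kcal/mol to -3.1 kcal/mol; here it lies inside that range. Taking 4.0 kcal/mol off the electronic barrier of each of these reactions gave the one in free energy to within 0.9 kcal/mol in at least four cases in five: the margin to keep. 23.1 kcal/mol less 4.0 kcal/mol leaves 19.1 kcal/mol; computed: 19.0 kcal/mol; the gap, 0.1 kcal/mol, lies inside the margin. B3LYP-D3(BJ)/def2-SVP puts this step's electronic barrier too low: on the same geometries ωB97M-V/def2-TZVP gives 33.8 kcal/mol.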